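Start with the groups on the reacting atoms of this step, as drawn: `C[C:9]1=[C:1](C)C[C:2](=O)[NH:6]1>>[H]/[N:6]=[C:9](\C)[C@@:1]1(C)C[C:2]1=O`. Steps of two public data sets, computed anew, with the same pattern of forming, breaking and order-changing bonds between the same elements make up its class.

What do you have on the left? A cyclic amide with a five-membered ring, its atoms running N6, C9, C1, a methylene carbon, C2 and back to N6. C9 bears a methyl group, and N6 bears a hydrogen. C1 bears a methyl group of its own and is double-bonded to C9. C2 is the carbonyl carbon, with the methylene carbon on one side and N6 on the other. Look at the methylene carbon again: C1 and C2 are both attached to it.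

Which bonds change? C2-C1 forms, joining the two atoms that share that methylene neighbour. N6-C2 breaks, and this is the amide bond of the ring. N6-C9 rises to a double bond, and C9-C1 drops to a single bond. At the saddle point, the reacting atoms C1, C2, N6 and C9 form a ring of four atoms.

What is new on the right? A three-membered ring of C1, C2 and the methylene carbon, which makes the molecule a ketone with C2 as its carbonyl carbon. C1 now bears its methyl group and, outside that ring, C9. The group on C1 is an imine: C9 bears its methyl group, and N6 bears its hydrogen at the nitrogen end.

Both barriers are electronic energies in the gas phase, counted from the minimum at the reactant end of the path, on geometries from B3LYP-D3(BJ)/def2-SVP. The barrier of this step: 73.2 kcal/mol at B3LYP/def2-SVP; 72.8 kcal/mol at B3LYP-D3(BJ)/def2-SVP; the move, -0.4 kcal/mol. Eight of ten of the 196 steps of its class computed alike show a move between -1.3 kcal/mol and +0.7 kcal/mol, with a median of -0.1 kcal/mol: this step lies inside that span. The class's median move, -0.1 kcal/mol, is small: what counts on a next step of this class computed alike is the allowance: the barrier at B3LYP/def2-SVP with the median added came within 1.2 kcal/mol of the barrier at B3LYP-D3(BJ)/def2-SVP in eight of ten or more of these steps. For this step the sum is 73.1 kcal/mol and the barrier at B3LYP-D3(BJ)/def2-SVP 72.8 kcal/mol: 0.3 kcal/mol apart, within the allowance; taken as it is, the barrier at B3LYP/def2-SVP misses that at B3LYP-D3(BJ)/def2-SVP by 0.4 kcal/mol; this step is one of the 196 steps counted.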